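`C[CH:3]=[N+:9]=[N-:6].C[C:8](C)=[CH2:2]>>C[C@H:3]1[N:9]=[N:6][C:8](C)(C)[CH2:2]1`

`CC(=O)[CH:3]=[N+:9]=[N-:6].C[C:8](C)=[CH2:2]>>CC(=O)[C@@H:3]1[N:9]=[N:6][C:8](C)(C)[CH2:2]1`

Each of the two reactions drawn here, read from left to right, is a 1,3-dipolar cycloaddition of a diazo compound to an alkene.

The single change between the two structures is the group on C3: a methyl group in the methyl member, and in the acetyl member an acetyl group, joined to C3 through its carbonyl carbon. Each diazo compound has the chain C3, N9, N6, with a formal positive charge on the central N9 and a formal negative charge on the terminal N6. The partner in both members is the same alkene, with a methylene end at C2 and two methyl groups on C8. In both members two bonds form: C3-C2 and N6-C8. C3-N9 drops to a single bond, and C2-C8 drops to a single bond. N9-N6 is drawn double on both sides of the arrow. No bond is drawn as breaking outright. The varied group stands directly on C3, an atom that gains a bond. Each product is a neutral ring of five atoms, C3, N9, N6, C8 and C2, with the nitrogen-nitrogen double bond inside it. In that ring C8 carries two methyl groups, and C3 carries one hydrogen and the varied group.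

The energies at both levels rest on the geometries optimised at B3LYP-D3(BJ)/def2-SVP; which barrier is the lower is said only for gaps over 1.0 kcal/mol; electronic energy and the gas phase apply to every barrier here; either member's barrier starts from the separated molecules.

At B3LYP-D3(BJ)/def2-SVP the calculation gives 12.2 kcal/mol for the methyl member and 16.3 kcal/mol for the acetyl member, a gap of 4.1 kcal/mol with the methyl member as the lower.

For the methyl member the barrier at ωB97M-V/def2-TZVP is 15.8 kcal/mol, for the acetyl member it is 20.2 kcal/mol, a gap of 4.4 kcal/mol with the methyl member as the lower.

The barriers move by +3.6 kcal/mol for the methyl member and by +3.9 kcal/mol for the acetyl member between B3LYP-D3(BJ)/def2-SVP and ωB97M-V/def2-TZVP; the acetyl member's barrier less the methyl member's makes a gap of +4.1 kcal/mol before the change and of +4.4 kcal/mol after, a move of 0.3 kcal/mol.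

Across 124 counted pairs of 143 reactions in this class, the same change of level moves a barrier by 3.6 kcal/mol in the median and a pair's gap by 0.3 kcal/mol, sizes without sign; eight of ten gaps move by 0.6 kcal/mol or less; where the gap is called at B3LYP-D3(BJ)/def2-SVP, in 103 pairs, the order holds at ωB97M-V/def2-TZVP in 100, turns in none and is too close to call in 3; the count takes in this pair too.

When a further pair of the class is taken up, the estimate of the gap at ωB97M-V/def2-TZVP is the gap at B3LYP-D3(BJ)/def2-SVP, to within 0.6 kcal/mol in eight cases of ten; against a gap's 0.3 kcal/mol, a barrier's own median move is 3.6 kcal/mol: twice as much or more; none of these numbers says how accurate either level is.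

Here the gap moves by 0.3 kcal/mol, which is within the allowance of 0.6 kcal/mol; the methyl member has the lower barrier at B3LYP-D3(BJ)/def2-SVP and at ωB97M-V/def2-TZVP alike: the order holds.

How often such an estimate holds was counted on some computed cases of the class; for further cases it may hold less often.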